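Left side first, `CC(=O)OC[c:8]1[n:6][n:5](C)[c:4](=O)[o:3]1`: C8 bears a methylene carrying an acetate ester, N5 bears a methyl group, and C4 bears a carbonyl oxygen. The ring is five-membered, with two neighbouring nitrogens, one oxygen and two carbons. Right side, two molecules: `CC(=O)OC[C:8]#[N+:6][N-:5]C` and `O=[C:4]=[O:3]`. The step drawn here, read from left to right, is a loss of carbon dioxide from a 1,3,4-oxadiazol-2(3H)-one to a nitrile imine. Two ring bonds are gone on the product side: C8-O3 and N5-C4. The ring is cut at both places and comes apart into two molecules. No atom pair in the drawing is newly bonded. The small fragment is carbon dioxide: C4 now has just two partners, the carbonyl oxygen and O3, and C4-O3 rises to a double bond. The other fragment is an open chain running from the methylene carbon through C8 and N6 to N5. C8 has lost O3, and its partners are now the methylene carbon and N6. C8-N6, drawn double in the ring, is drawn triple in the chain. N5 has lost C4, and its partners are now N6 and the methyl carbon. The reactant is drawn with no formal charges; in the chain, N6 carries a formal positive charge and N5 a formal negative charge. A reaction energy is the difference between the separate, relaxed molecules of the two sides; the geometries come from B3LYP-D3(BJ)/def2-SVP and stay the same at both levels; the comparison is of electronic energies in the gas phase. At B3LYP/def2-SVP this step's reaction energy is 42.9 kcal/mol; at B3LYP-D3(BJ)/def2-SVP it is 45.5 kcal/mol; that is a shift of +2.6 kcal/mol. For this class (111 counted steps), the median shift is +4.6 kcal/mol and eight of ten fall between +3.9 kcal/mol and +5.1 kcal/mol; this step is among those counted and lies under that span. Given a further step of the class, the estimate of the reaction energy at B3LYP-D3(BJ)/def2-SVP is the value at B3LYP/def2-SVP plus 4.6 kcal/mol; 0.7 kcal/mol is the margin, that span's farthest reach from its median; what the margin covers is the shift's spread among the counted steps, not the error of either level. For this step the rule yields 42.9 kcal/mol plus 4.6 kcal/mol, that is 47.5 kcal/mol; at B3LYP-D3(BJ)/def2-SVP the calculation gives 45.5 kcal/mol; the difference, 2.0 kcal/mol, is outside the margin.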